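`CC(=O)[CH2:7][C@H:3](c1ccccc1)[O:6][C:1](C)=[O:5]>>CC(=O)/[CH:7]=[CH:3]/c1ccccc1.C[C:1](=[O:6])[OH:5]`

`CC(=O)[CH2:7][C@H:3](C(F)(F)F)[O:6][C:1](C)=[O:5]>>CC(=O)/[CH:7]=[CH:3]/C(F)(F)F.C[C:1](=[O:6])[OH:5]`

As drawn, from left to right, either reaction is an ester pyrolysis (syn elimination of an acid from a carboxylic or carbonic ester).

The single change between the two structures is the group on C3: a phenyl group in the phenyl member, a trifluoromethyl group in the trifluoromethyl member. Each reactant is a methyl ketone whose methylene carbon, C7, is bonded to C3. C3 carries a hydrogen, the changed group and the ester oxygen O6. O6 is bonded to the acetate carbon C1, which also bears the carbonyl oxygen O5 and a methyl group. H7 is one of the two hydrogens on C7.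

The bond changes are the same in both members. O5 takes up H7 from C7: H7-O5 forms, H7-C7 breaks, and C3-O6 breaks. C7-C3 rises to a double bond, O6-C1 rises to a double bond, and C1-O5 drops to a single bond. At the transition state, C3, O6, C1, O5, H7 and C7 form a ring of six atoms.

The changed group sits directly on a reacting atom: C3 is the carbon whose bond to O6 breaks and which becomes one end of the new double bond. The bond that joins the group to C3 stays intact, and the ketone carbonyl on C7 stays as drawn.

Each reaction gives acetic acid, in which O6 is the carbonyl oxygen and O5 the hydroxyl oxygen. The other product is an unsaturated ketone, drawn trans across C7-C3, with the ketone carbonyl on C7 and the changed group on C3.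

Both members' barriers are counted from the reactant at its lowest located minimum; the geometries come from the gas phase for both media; every barrier below is an electronic energy at B3LYP-D3(BJ)/def2-SVP; at 1.0 kcal/mol or less a gap counts as too close to call.

In the gas phase, the phenyl member has a barrier of 35.4 kcal/mol and the trifluoromethyl member one of 39.7 kcal/mol, a gap of 4.3 kcal/mol with the phenyl member as the lower.

In a conductor-like polarizable continuum model of acetonitrile the calculation gives 34.5 kcal/mol for the phenyl member and 40.6 kcal/mol for the trifluoromethyl member: the two lie 6.1 kcal/mol apart, and the phenyl member has the lower barrier.

From the gas phase to the conductor-like model of acetonitrile the phenyl member's barrier moves by -0.9 kcal/mol and the trifluoromethyl member's by +0.9 kcal/mol; taken as the trifluoromethyl member's barrier less the phenyl member's, the gap is +4.3 kcal/mol in the gas phase and +6.1 kcal/mol in the conductor-like model of acetonitrile, a move of 1.8 kcal/mol.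

Among 195 counted pairs that 216 reactions of the class form, a single barrier moves by a median of 0.6 kcal/mol, the gap of a pair by a median of 0.6 kcal/mol, signs left aside; eight of ten gaps stay within 1.4 kcal/mol; the order that is called in the gas phase, in 136 pairs, stands in the conductor-like model of acetonitrile in 129, is turned round in none and is too close to call in 7; this pair is one of those counted.

Turning to a further pair of the class, the estimate of the gap in the conductor-like model of acetonitrile is the gap in the gas phase, to within 1.4 kcal/mol in eight cases of ten; a barrier by itself moves by 0.6 kcal/mol in the median, no further than a gap (0.6 kcal/mol); the 1.4 kcal/mol comes from the spread of the gaps' moves and says nothing of the error of the continuum model.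

The gap of this pair moves by 1.8 kcal/mol, which lies beyond the 1.4 kcal/mol that covers eight cases of ten; the order of the two holds, with the phenyl member the lower in the gas phase as in the conductor-like model of acetonitrile.

How often such an estimate holds was counted on some computed cases of the class; for further cases it may hold less often.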